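`Brc1ccc([C:4]2=[CH:5][CH:9]=[CH:1][C@@H:3]2[SiH3:6])cc1>>Brc1ccc([C:4]2([SiH3:6])[CH:3]=[CH:1][CH:9]=[CH:5]2)cc1`

`F[C:4]1=[CH:5][CH:9]=[CH:1][C@H:3]1[SiH3:6]>>F[C:4]1([SiH3:6])[CH:5]=[CH:9][CH:1]=[CH:3]1`

One class holds both reactions shown: taken from left to right as drawn, either one is a [1,5]-sigmatropic shift of a silyl group around a cyclopentadiene ring.

The 4-bromophenyl member and the fluoro member keep the same five-membered carbon ring, C3, C4, C5, C9 and C1, and the same silyl group, with its silicon labelled Si6. On the left-hand side of each reaction stands a cyclopentadiene with Si6 on C3 and the varied group on the neighbouring ring carbon C4. On the right-hand side stands a cyclopentadiene with Si6 and the varied group on the same ring carbon, C4. The right-hand side has a new Si6-C4 bond, and the Si6-C3 bond is gone. C3-C1 and C5-C9 each rise to a double bond, while C4-C5 and C9-C1 each drop to a single bond. All of this is the same in both members. The one group that is changed is the one on C4. In the 4-bromophenyl member, C4 carries a benzene ring through one of its carbons, with bromine on the ring carbon opposite that link. In the fluoro member, C4 carries a single fluorine atom. On the left-hand side this group stands next to C3, the carbon bearing Si6, and on C4, which has a bond to Si6 on the right-hand side. There it shares C4 with Si6.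

Which member has the lower, that is the more negative, reaction energy is said only for differences above 1.0 kcal/mol; the four numbers rest on the structures optimised at B3LYP-D3(BJ)/def2-SVP; gas phase and electronic energy are common to the four reaction energies; both reaction energies are defined alike: the difference between the reactant and the product, each at its lowest located minimum, with the left-hand side subtracted.

At M06-2X/def2-TZVP the reaction energy of the 4-bromophenyl member is 6.1 kcal/mol and that of the fluoro member 8.9 kcal/mol; the 4-bromophenyl member's reaction energy is the lower of the two, by 2.8 kcal/mol.

At ωB97M-V/def2-TZVP, 5.4 kcal/mol is computed as the reaction energy of the 4-bromophenyl member, 8.4 kcal/mol as that of the fluoro member, so that the 4-bromophenyl member lies 3.0 kcal/mol lower.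

Run the fluoro member's reaction forwards and the 4-bromophenyl member's backwards, on paper: the energy of that exchange is the fluoro member's reaction energy less the 4-bromophenyl member's.

As the level changes, the 4-bromophenyl member's reaction energy shifts by -0.7 kcal/mol, the fluoro member's by -0.5 kcal/mol; the difference between the two changes by 0.2 kcal/mol, from +2.8 kcal/mol to +3.0 kcal/mol.

From 107 reactions of this class 132 pairs were formed and counted: a pair's difference changes by a median of 0.3 kcal/mol, against 0.4 kcal/mol for a reaction energy alone, both as sizes; in eight pairs out of ten the change is 0.6 kcal/mol or less; a lower member is named at M06-2X/def2-TZVP in 114 pairs; at ωB97M-V/def2-TZVP that member stays lower in 111, gives way in none, and the call is too close in 3; this pair is part of that count.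

Looking ahead to the next pair of this class, the difference at M06-2X/def2-TZVP serves as the estimate at ωB97M-V/def2-TZVP, to within 0.6 kcal/mol eight times out of ten; the ranking is kept in 111 of 114 ranked pairs; single reaction energies are shifted more, but less than twice as much: 0.4 kcal/mol against 0.3 kcal/mol in the median; the 0.6 kcal/mol reflects how the differences scatter, not how accurate either level is.

Held against that rule, this pair's difference changes by 0.2 kcal/mol, within the rule's 0.6 kcal/mol; the ranking is the same both times: the 4-bromophenyl member lies lower at M06-2X/def2-TZVP and at ωB97M-V/def2-TZVP.

How often such an estimate holds was counted on some computed cases of the class; for further cases it may hold less often.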